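The forecaster could see the two drawn structures, the labels on the reacting atoms and the list of bonds that change; it could see no geometry, no energy and no bond order. The reactant is `[H]/N=[CH:9]\[O:2]C/[C:5](C)=[CH:6]\N` and the product is `[H]/N=[CH:9]\[CH:6](N)[C:5]1(C)C[O:2]1`. As drawn, O2 links the imine carbon C9 to a methylene group, and that methylene group is attached to C5. C5 carries a methyl group and is doubly bonded to C6, which carries an amino group. In the product C9 is attached to C6, while O2, the methylene carbon and C5 make up a three-membered ring. Three bonds are therefore made or unmade: C9-C6 forms, C5-O2 forms, and C9-O2 breaks. C5-C6 drops to a single bond.

The forecaster reasoned that the amino group on C6 would push electron density toward C9 and help the carbon-carbon bond to start, mistaking C6 for the nucleophilic carbon, which in this enamine is C5. It reasoned that C9 should accept this attack, and that the imine nitrogen could take up density as O2 departs. The methyl group on C5 was expected to support positive character there while the oxygen swings back to close the ring. Against this, the forecaster argued that a small ring would be made from an open chain and that conjugation would be given up. The step was therefore expected to cost energy, and the transition state was expected to lie late. The barrier was expected to be high for a gas-phase migration of this kind. The forecaster pictured C9-C6 as partly formed at the saddle point, and it thought that C5-O2 should be the tighter of the two new contacts.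

Geometry comes before energy. At the saddle point the reacting atoms C9, O2, C5 and C6 form a ring of four atoms, and the optimised structure has a single imaginary frequency of 521i cm-1. For the new carbon-carbon bond the calculation finds C9-C6 measuring 1.94 Å at the transition state, on the way to C9-C6 measuring 1.52 Å at the product end of the path. The blind forecast of 2.12 Å for C9-C6 at the transition state was 0.18 Å too long. The ring-closing contact appears with C5-O2 measuring 2.15 Å, against C5-O2 measuring 1.43 Å at the product end of the path. On this distance, the blind forecast of 2.02 Å for C5-O2 at the transition state was 0.13 Å too short, which counts as a hit. But the guess that C5-O2 would be the tighter of the two new contacts does not hold: it is the longer one. The departing oxygen can be set beside it: C9-O2 at the transition state, 2.26 Å, is longer than C5-O2, 2.15 Å.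

How far has each bond come? A convention is needed here: the bond orders are of Wiberg's kind, in the IAO basis and the charges are IAO charges, at B3LYP-D3(BJ)/def2-SVP. By this count C9-O2 stands at 83% of its change in bond order at the transition state, C9-C6 stands at 43% of its change in bond order, and C5-O2 stands at 17% of its change in bond order. The oxygen carries -0.36 e on O2 at the reactant end of the path and -0.63 e on O2 at the transition state. On average the three forming and breaking bonds stand at 47% of their change in bond order. As to where the saddle point lies, the blind forecast that the transition state would be late does not hold: the saddle point is central.

The height of the saddle point remains. For the energies, unless something else is named, an energy here is an electronic energy at ωB97M-V/def2-TZVP on geometries from B3LYP-D3(BJ)/def2-SVP in the gas phase, and a barrier is counted from the minimum at the reactant end of the path. The product end of the path lies at a reaction energy of 16.0 kcal/mol in electronic energy between the minima at the two ends of the path at ωB97M-V/def2-TZVP//B3LYP-D3(BJ)/def2-SVP in the gas phase. The climb from `[H]/N=C\OC/C(C)=C\N` comes out as an 82.7 kcal/mol barrier in electronic energy above the minimum at the reactant end of the path at ωB97M-V/def2-TZVP//B3LYP-D3(BJ)/def2-SVP in the gas phase. The blind forecast of 40.0 kcal/mol for the barrier in electronic energy above the minimum at the reactant end of the path at ωB97M-V/def2-TZVP//B3LYP-D3(BJ)/def2-SVP in the gas phase was 42.7 kcal/mol too low.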